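A: In `Cc1cc(C)[c:2]([N:8]=[N+:5]=[N-:1])[n:3]c1>>Cc1cc(C)[c:2]2[n:3](c1)[n:1][n:5][n:8]2` the bond to make is N3-N1, and no bond has to be broken.

B: Where do the two atoms of that bond sit?

A: N1 is the end of the azide chain N8, N5, N1, which hangs on C2. N3 is the ring nitrogen, and it is bonded to C2 as well. N1 and N3 are joined through N5, N8 and C2, so a new bond between them closes a ring. The product has a five-membered ring fused to the six-membered one, and the two methyl groups stay on the six-membered ring.

B: What do we call the step?

A: The step drawn here, read from left to right, is an azide-tetrazole ring closure.

B: Where were the structures found?

A: The saddle point and the minima on both sides were optimised at B3LYP-D3(BJ)/def2-SVP, and each other level here is a single point on those structures. In what comes, unless something else is named, barriers are counted from the reactant at its lowest located minimum and given in electronic energy, in the gas phase, at B3LYP-D3(BJ)/def2-SVP.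

B: Then two questions are open. What does going to another level do to the barrier? And what does each level say of the product against the reactant?

A: Begin with the level that carries the same hybrid name in its plainer form, on another basis set. Going from B3LYP-D3(BJ)/def2-SVP to B3LYP/6-31G(d)//B3LYP-D3(BJ)/def2-SVP, in electronic energy in the gas phase, lowers the barrier, counted from the reactant at its lowest located minimum, by 2.0 kcal/mol (this shift includes the effect of dropping the dispersion correction).

B: And a second functional on the geometry's own basis set?

A: Going from B3LYP-D3(BJ)/def2-SVP to PBE0-D3(BJ)/def2-SVP//B3LYP-D3(BJ)/def2-SVP, in electronic energy in the gas phase, moves the barrier, counted from the reactant at its lowest located minimum, by 0.3 kcal/mol: the two values count as about the same.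

B: That leaves two levels, each with a basis set of its own.

A: Going from B3LYP-D3(BJ)/def2-SVP to M06-2X/def2-TZVP//B3LYP-D3(BJ)/def2-SVP, in electronic energy in the gas phase, raises the barrier, counted from the reactant at its lowest located minimum, by 3.1 kcal/mol. For the last of them, going from B3LYP-D3(BJ)/def2-SVP to ωB97X-D/6-311+G(d,p)//B3LYP-D3(BJ)/def2-SVP, in electronic energy in the gas phase, moves the barrier, counted from the reactant at its lowest located minimum, by 0.5 kcal/mol: the two values count as about the same.

B: Now the barriers themselves, in that order, with the geometry's own level in front.

A: The optimisation level itself has a barrier of 19.6 kcal/mol above the reactant at its lowest located minimum, in electronic energy at B3LYP-D3(BJ)/def2-SVP in the gas phase. Next in line stands a barrier of 17.6 kcal/mol above the reactant at its lowest located minimum, in electronic energy at B3LYP/6-31G(d)//B3LYP-D3(BJ)/def2-SVP in the gas phase. The second functional on that basis set shows a barrier of 19.9 kcal/mol above the reactant at its lowest located minimum, in electronic energy at PBE0-D3(BJ)/def2-SVP//B3LYP-D3(BJ)/def2-SVP in the gas phase. Then comes a barrier of 22.7 kcal/mol above the reactant at its lowest located minimum, in electronic energy at M06-2X/def2-TZVP//B3LYP-D3(BJ)/def2-SVP in the gas phase. The last level returns a barrier of 20.1 kcal/mol above the reactant at its lowest located minimum, in electronic energy at ωB97X-D/6-311+G(d,p)//B3LYP-D3(BJ)/def2-SVP in the gas phase.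

B: And the two ends of the path, level by level, in the same order?

A: The optimisation level has a reaction energy that comes to -0.4 kcal/mol between the reactant and the product, each at its lowest located minimum, in electronic energy at B3LYP-D3(BJ)/def2-SVP in the gas phase. Next stands a reaction energy that comes to -3.2 kcal/mol between the reactant and the product, each at its lowest located minimum, in electronic energy at B3LYP/6-31G(d)//B3LYP-D3(BJ)/def2-SVP in the gas phase. The second functional shows a reaction energy that comes to -4.7 kcal/mol between the reactant and the product, each at its lowest located minimum, in electronic energy at PBE0-D3(BJ)/def2-SVP//B3LYP-D3(BJ)/def2-SVP in the gas phase. Then comes a reaction energy that comes to -4.0 kcal/mol between the reactant and the product, each at its lowest located minimum, in electronic energy at M06-2X/def2-TZVP//B3LYP-D3(BJ)/def2-SVP in the gas phase. The last level returns a reaction energy that comes to -5.4 kcal/mol between the reactant and the product, each at its lowest located minimum, in electronic energy at ωB97X-D/6-311+G(d,p)//B3LYP-D3(BJ)/def2-SVP in the gas phase.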